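`CC(C)/[CH:1]=[S+:3]/[O-:6].C1CC1[CH:9]=[CH2:4]>>CC(C)[C@@H:1]1[S:3][O:6][C@H:9](C2CC2)[CH2:4]1`

`CC(C)/[CH:1]=[S+:3]/[O-:6].c1csc([CH:9]=[CH2:4])c1>>CC(C)[C@H:1]1[S:3][O:6][C@@H:9](c2cccs2)[CH2:4]1`

Each of the two reactions drawn here, read from left to right, is a 1,3-dipolar cycloaddition of a sulfine (a thiocarbonyl oxide) to an alkene.

In both reactions the partner of the alkene is the same sulfine, in which C1 carries an isopropyl group and one hydrogen and is double-bonded to S3, and S3 is joined to O6; the drawing places the formal positive charge on S3 and the formal negative charge on O6. The alkene in both is monosubstituted: C4 is a terminal methylene carbon, double-bonded to C9, and C9 carries one hydrogen and the substituent. Two bonds form, C1-C4 and O6-C9, and no bond is drawn as broken. C1-S3 drops to a single bond, and C4-C9 drops to a single bond. The one group that is changed stands on C9, an atom that gains a bond: the cyclopropyl member has there a saturated three-membered carbon ring, joined through one of its ring carbons, and the 2-thienyl member has a thiophene ring, joined through the carbon next to its sulfur. Each product is a neutral, saturated five-membered ring of C1, S3, O6, C9 and C4, in which the changed group remains on C9, the ring atom between O6 and C4.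

No structure is optimised anew for the other kind of energy: geometries and harmonic frequencies are those of B3LYP-D3(BJ)/def2-SVP; at 1.0 kcal/mol or less a gap counts as too close to call; the zero of both barriers is the separated molecules; all barriers here come from one level, B3LYP-D3(BJ)/def2-SVP, in the gas phase; zero-point-corrected means that the zero-point energy of the harmonic vibrations is added to the electronic energy. The cyclopropyl member's barrier stands at 8.1 kcal/mol and the 2-thienyl member's at 3.6 kcal/mol in electronic energy; the 2-thienyl member's is the lower by 4.5 kcal/mol. In the zero-point-corrected energy the barrier is 9.8 kcal/mol for the cyclopropyl member and 5.0 kcal/mol for the 2-thienyl member: the two lie 4.8 kcal/mol apart, and the 2-thienyl member has the lower barrier. From electronic energy to the zero-point-corrected energy the cyclopropyl member's barrier moves by +1.7 kcal/mol and the 2-thienyl member's by +1.4 kcal/mol; with its sign, as the 2-thienyl member's barrier less the cyclopropyl member's, the gap reads -4.5 kcal/mol and then -4.8 kcal/mol: a move of 0.3 kcal/mol. With 436 pairs of 356 reactions of this class counted, barriers move by 1.5 kcal/mol in the median, gaps by 0.1 kcal/mol, each taken without its sign; in eight of ten pairs the gap moves by 0.3 kcal/mol at most; of the 297 pairs whose gap is called in electronic energy, the order in the zero-point-corrected energy is the same in 288, the reverse in none and too close to call in 9; this pair is among those counted. For a further pair of this class, carry the gap over from electronic energy to the zero-point-corrected energy unchanged and allow 0.3 kcal/mol, which covers eight cases of ten; a barrier by itself moves by 1.5 kcal/mol in the median, at least twice as far as a gap (0.1 kcal/mol); the 0.3 kcal/mol comes from the spread of the gaps' moves and says nothing of the error of the harmonic treatment. Here the gap moves by 0.3 kcal/mol, which is within the allowance of 0.3 kcal/mol; and the order stands: the lower barrier is the 2-thienyl member's in electronic energy and in the zero-point-corrected energy.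

How often such an estimate holds was counted on some computed cases of the class; for further cases it may hold less often.

The members are compared by their endo transition states, and the exo ones are left out. A basis as small as def2-SVP describes oxidised sulfur poorly. Outside that comparison, on the same geometries, the more reliable ωB97M-V/def2-TZVP gives electronic barriers of 20.1 kcal/mol for the cyclopropyl member and 16.1 kcal/mol for the 2-thienyl member.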